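The bonds to make in `C/[CH:3]=[N+:1](/C)[O-:5].CCS(=O)(=O)[C:4]#[N:8]>>CCS(=O)(=O)[C:4]1=[N:8][C@H:3](C)[N:1](C)[O:5]1` are C3-N8 and O5-C4. As drawn, no bond breaks outright. C3-N1 drops to a single bond, and N8-C4 goes from a triple bond to a double bond. C3 carries a methyl group and a hydrogen and is joined to N1, which carries the positive charge and a methyl group of its own. O5 carries the negative charge. C4 is joined to the sulfur of the ethylsulfonyl group. The ring in the product holds five atoms: C4, N8, C3, N1 and O5.

As drawn, from left to right, this step is a 1,3-dipolar cycloaddition of a nitrone to a nitrile.

I want one number for this step, but which one? How high is the barrier, in which kind of energy, and counted from where?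

One convention comes first: unless something else is named, an energy here is an electronic energy at ωB97M-V/def2-TZVP on geometries from B3LYP-D3(BJ)/def2-SVP in the gas phase, and a barrier is counted from the separated molecules. On that footing the step carries a barrier in electronic energy above the separated molecules at ωB97M-V/def2-TZVP//B3LYP-D3(BJ)/def2-SVP in the gas phase that comes to 4.6 kcal/mol.

The saddle point stays the same from here on, and only the bookkeeping changes. With zero-point energy included, the step shows a barrier in electronic energy with zero-point energy above the separated molecules at ωB97M-V/def2-TZVP//B3LYP-D3(BJ)/def2-SVP in the gas phase that comes to 6.4 kcal/mol. Enthalpy comes next, with a barrier in enthalpy above the separated molecules at ωB97M-V/def2-TZVP//B3LYP-D3(BJ)/def2-SVP in the gas phase that comes to 5.6 kcal/mol.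

What enters the rate of a step is a difference between the saddle point and the starting state that takes in heat and thermal motion at a given temperature.

The plain harmonic treatment yields a barrier in free energy (harmonic, 1 atm) above the separated molecules at ωB97M-V/def2-TZVP//B3LYP-D3(BJ)/def2-SVP in the gas phase that comes to 19.5 kcal/mol. Handling the low modes after Grimme yields a barrier in free energy (low modes after Grimme, 1 atm) above the separated molecules at ωB97M-V/def2-TZVP//B3LYP-D3(BJ)/def2-SVP in the gas phase that comes to 20.3 kcal/mol. A change of standard state brings us to a barrier in free energy (harmonic, 1 M) above the separated molecules at ωB97M-V/def2-TZVP//B3LYP-D3(BJ)/def2-SVP in the gas phase that comes to 17.6 kcal/mol. The low-mode treatment on that same standard state comes out as a barrier in free energy (low modes after Grimme, 1 M) above the separated molecules at ωB97M-V/def2-TZVP//B3LYP-D3(BJ)/def2-SVP in the gas phase that comes to 18.4 kcal/mol.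

Every count so far began with the two molecules apart. The two partners can also meet before they react. Counted from that encounter, the step has a barrier in electronic energy above the complex of the two partners at ωB97M-V/def2-TZVP//B3LYP-D3(BJ)/def2-SVP in the gas phase that comes to 16.0 kcal/mol. The same starting point in free energy has a barrier in free energy (harmonic, 1 M) above the complex of the two partners at ωB97M-V/def2-TZVP//B3LYP-D3(BJ)/def2-SVP in the gas phase that comes to 18.9 kcal/mol.

How far apart do the two zeros lie? Counted from the complex of the two partners the barrier in electronic energy at B3LYP-D3(BJ)/def2-SVP in the gas phase is 16.1 kcal/mol higher than counted from the separated molecules. The depth of the complex is no sharp number here: in a double-zeta basis close partners borrow each other's basis functions, and that lowers both the complex and the transition state by a few kcal/mol against the separated molecules.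

Where does the step lead? The step has a -15.7 kcal/mol reaction energy in electronic energy between the minima at the two ends of the path at B3LYP-D3(BJ)/def2-SVP in the gas phase. It also has a -20.1 kcal/mol reaction energy in electronic energy between the minima at the two ends of the path at ωB97M-V/def2-TZVP//B3LYP-D3(BJ)/def2-SVP in the gas phase.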